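Let us put the step on the board: `C(Nc1ccc(Cl)cc1)([C@H]1[C@@H]([C@@H]2C=C[C@H]1O2)[C@@]([O-:6])([NH2+:4]CCC)OC)=O.c1ccc[nH:5][c:10]1=[O:1]>>O=C(Nc1ccc(Cl)cc1)[C@H]1[C@H]([C@](OC)([NH:4]CCC)[OH:6])[C@@H]2C=C[C@H]1O2.c1cc[n:5][c:10](c1)[OH:1]`.

The forecaster's first thought was that the alkoxide oxygen O6 should be very basic and the ammonium proton on N4 very acidic. The forecaster pictured reactants held tight by short contacts, with both protons partly shifted over. It reasoned that the remaining motion should cost little. It expected that cost to come from the ring of the relay and from the reorganization of the pyridone between its tautomers.

The alkoxide should be the strongest base present. The forecaster reasoned that H5 should therefore sit largely on O6 at the saddle point, with O6-H5 only modestly stretched. The transfer of H4 should come somewhat behind. The forecaster reasoned that the pyridone should take on pyridonate character, and that this should pull H4 from N4. The forecaster concluded that N4-H4 should be clearly stretched beyond its normal length.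

We leave that reasoning on the board and read the drawn structures for ourselves. The step is a proton relay through 2-pyridone which converts a zwitterionic tetrahedral adduct into the neutral one. Two bonds form, O6-H5 and H4-O1, and two break, N4-H4 and N5-H5. In the reactants H5 sits on N5 and H4 sits on N4. In the products the former H5 sits on O6 and the former H4 sits on O1, and O1-C10 becomes single.

Now for the energies. Both energies and geometries were taken from OrbMol v2 (a neural network potential). The zero is the path's first minimum, with gas-phase electronic energy, unless noted; at the reactant end the molecules lie together as one complex. We begin with the balance of the step, and the computation returns a -2.9 kcal/mol reaction energy between the two end minima, the products staying together as one complex. How high is the climb? It comes out as a 4.8 kcal/mol barrier. The blind guess of 3.5 kcal/mol for the barrier turned out 1.3 kcal/mol too low. The path was followed from a single starting conformer.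

Next we look at the transition state itself, beginning on the pyridone. GFN2-xTB provided the Wiberg bond orders. On that molecule the calculation returns an N5-H5 bond order of 0.37 at the saddle point, an H4-O1 bond order of 0.24 and an O1-C10 bond order of 1.36. In the reactants we read N5-H5 measuring 1.05 Å at the path's start, and the saddle point has an N5-H5 length of 1.34 Å at the saddle point. The optimised saddle point also has an H4-O1 distance of 1.42 Å in the transition structure, and the products have an H4-O1 distance of 1.00 Å at the end of the path.

Now we turn to the alkoxide oxygen. At O6 the computed structure has an O6-H5 bond order of 0.50 in the transition state. The products have O6-H5 of length 0.99 Å at the path's end, and the saddle point has O6-H5 of length 1.15 Å in the transition state. The guess of 1.10 Å for O6-H5 came out 0.05 Å too short.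

That leaves the ammonium nitrogen. At N4 we find an N4-H4 bond order of 0.64. The reactants have N4-H4 measuring 1.05 Å at the path's reactant end, and the saddle point has an N4-H4 separation of 1.13 Å in the transition structure. The forecast of 1.20 Å for N4-H4 was 0.07 Å too long. The potential was fitted to ωB97M-V/def2-TZVPD. A shift fitted to DFT on similar steps lowered the energy of the saddle point by three tenths of a kcal/mol.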